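Let us take this case the way a forecaster had to take it, and begin with what could be seen. The forecaster had the drawn structures, the list of bonds that change, and the questions asked. No number from any calculation was available. What do the structures say? Here is the whole step: `[H]/N=[CH:5]\C.[H]/N=[CH:1]/[NH2:3]>>[H]/N=[C:5](\C)[NH2:3].N=[CH2:1]`. One reactant is `[H]/N=[CH:5]\C`, where the imine carbon C5 carries a methyl group and the hydrogen H5. The other reactant is `[H]/N=[CH:1]/[NH2:3]`, where the imine carbon C1 carries the amino nitrogen N3. In the products, `[H]/N=[C:5](\C)[NH2:3]` and `N=[CH2:1]`, the two carbons have exchanged these groups. H5-C1 forms and C5-N3 forms. C5-H5 breaks and N3-C1 breaks. The four reacting atoms C5, H5, C1 and N3 make a ring of four atoms at the transition state.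

How did the forecaster get from there to a barrier? The forecaster reasoned that two sigma bonds would have to break and two would have to form at once in one tight ring. It reasoned that N3 would have to bridge the two carbons on one side, and that H5 would have to bridge them on the opposite side. The forecaster argued that orbital overlap in such a ring should be poor, so that the gas-phase barrier should be very high. The methyl group on C5 was expected to give only mild help.

And where would the transition state lie? The forecaster reasoned that the same kinds of bonds would stand on both sides, so that the energy change should be almost balanced. From that balance the forecaster concluded that the transition state should be central. Both bonds to N3 were expected to be stretched to long values of like size. The forecaster thought the forming C5-N3 distance should be slightly the longer of the two, because it judged the methyl-bearing carbon to be the more encumbered partner.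

Now you may turn to the calculation, and you need to know whose numbers these are.

The RGD1 data set gives the saddle point and the energies: electronic energies at B3LYP-D3/TZVP in the gas phase, each side as the set optimised it, each molecule on its own. Ours, on the set's geometries, are the bond orders (Wiberg, IAO basis) and the IAO charges, at B3LYP-D3(BJ)/def2-SVP. The set assigned the saddle point to this reaction with a trained classifier, and it reports no path followed from it at a DFT level.

What does the ring look like? The saddle point shows H5-C1 at 1.50 Å and C5-N3 at 1.53 Å and C5-H5 at 1.48 Å and N3-C1 at 1.51 Å at the transition state. Look next at the bond orders of the two bonds to hydrogen: the calculation gives an H5-C1 bond order of 0.39 and a C5-H5 bond order of 0.39. For the two bonds to nitrogen it gives a C5-N3 bond order of 0.83 and an N3-C1 bond order of 0.85. How far has each forming bond come? On the forming pair: H5-C1 has made 41% of its change in bond order, and C5-N3 has made 71% of its change in bond order. On the breaking pair: C5-H5 has made 58% of its change in bond order, and N3-C1 has made 29% of its change in bond order. Over the whole ring, on average the four forming and breaking bonds stand at 50% of their change in bond order. The charges in the ring are the last thing to note in this picture: the calculation gives a charge of -0.24 e on N3 and a charge of 0.22 e on C5.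

How high is the climb? The calculation gives a barrier of 69.0 kcal/mol above the separate reactants. For the balance between the two sides it gives a reaction energy that comes to 0.0 kcal/mol. For the back reaction it gives a 69.0 kcal/mol reverse barrier above the separate products.

Now go through the items one by one. On the position of the saddle point: the blind forecast that the transition state would be central holds: this is a central transition state. On the height of the climb: the blind forecast of 65.0 kcal/mol for the barrier came out 4.0 kcal/mol too low. On the forming bond to nitrogen: the blind forecast of 1.88 Å for C5-N3 at the transition state came out 0.35 Å too long. On the breaking bond to nitrogen: the forecast of 1.80 Å for N3-C1 came out 0.29 Å too long.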